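Start with what the drawing settles, before any energy is trusted. The hydrogen member is `C[N+:9](=[CH2:1])[CH2-:7].OC[C:3]#[CH:5]>>C[N:9]1[CH2:1][CH:5]=[C:3](CO)[CH2:7]1`. The ethyl member starts from `[CH2-:7]/[N+:9](C)=[CH:1]\CC` and the same alkyne, `[CH:5]#[C:3]CO`. In both, C1 and C7 are the carbon ends of a three-atom unit with N9 at its centre, and N9 bears a methyl group. C3 carries the hydroxymethyl group and C5 carries a hydrogen. C1-C5 and C7-C3 are the new bonds, and the product ring has five atoms.

One thing differs: a hydrogen on C1 is replaced by an ethyl group. The change therefore sits directly on a carbon that receives a new bond, while C7, N9 and the alkyne stay as they were.

What should such a group do? The forecaster reasoned that it would act in two opposed ways. It expected a weak push of electron density into the three-atom unit to help slightly. It also expected the group to stabilize the starting unit, and that stabilization would have to be given up on the way to the saddle point. The ethyl group should also get in the way at the carbon that must approach C5. The forecaster judged that these costs would outweigh the slight orbital gain in so reactive a parent. It expected the hydrogen member to have the lower barrier, and it guessed a figure for the gap.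

Energies are given in electronic energy at ωB97M-V/def2-TZVP//B3LYP-D3(BJ)/def2-SVP in the gas phase and a barrier is counted from the separated molecules, unless something else is named. On the ordering of the two members, the blind forecast that the hydrogen member would have the lower barrier holds: the barrier in electronic energy above the separated molecules at ωB97M-V/def2-TZVP//B3LYP-D3(BJ)/def2-SVP in the gas phase for the ethyl member, -0.3 kcal/mol, is higher than that for the hydrogen member, -2.4 kcal/mol. The blind forecast of 1.5 kcal/mol for the gap by which the hydrogen member would lie below the other, both barriers taken in electronic energy above the separated molecules at ωB97M-V/def2-TZVP//B3LYP-D3(BJ)/def2-SVP in the gas phase, came out 0.6 kcal/mol too small, which counts as a hit. Stated as one difference between the two members, the barrier in electronic energy above the separated molecules at ωB97M-V/def2-TZVP//B3LYP-D3(BJ)/def2-SVP in the gas phase of the ethyl member lies 2.1 kcal/mol above that of the hydrogen member.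

What has to be known next is what the saddle points look like. The new group stands on C1, and the bond to ask about is C1-C5. C1-C5 at the transition state of the ethyl member, 2.50 Å, is shorter than that bond at the transition state of the hydrogen member, 2.56 Å. And how does that bond compare with C7-C3 within each member? C1-C5 at the transition state of the hydrogen member, 2.56 Å, and C7-C3, 2.57 Å, are about the same; C7-C3 at the transition state of the ethyl member, 2.55 Å, is longer than C1-C5, 2.50 Å.

Lengths alone leave open how far each bond has really come. The bond orders are of Wiberg's kind, in the IAO basis, at B3LYP-D3(BJ)/def2-SVP. At the transition state of the hydrogen member, C1-C5 and C7-C3 are about equally far along, and C1-C5 and C7-C3 are about equally far along at the transition state of the ethyl member. The two members are about the same in the C7-C3 distance, the share of its change in bond order that C1-C5 has made and the share of its change in bond order that C7-C3 has made, all at the transition state.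

Where on the path do these structures stand? The transition state is early in both members.

And where does the step end? The reaction energy in electronic energy between the separate, relaxed molecules of the two sides at ωB97M-V/def2-TZVP//B3LYP-D3(BJ)/def2-SVP in the gas phase for the hydrogen member, -88.8 kcal/mol, is lower than that for the ethyl member, -87.6 kcal/mol.

One check remains: does the order of the two barriers hang on the method used? The barrier in electronic energy above the separated molecules at B3LYP-D3(BJ)/def2-SVP in the gas phase for the hydrogen member, -4.6 kcal/mol, is lower than that for the ethyl member, -3.1 kcal/mol.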